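Take the bonds that have to be made and broken, and keep the labelled step on the board: `C/[N+:7]([O-:3])=[CH:8]/C1CC1.CO[CH:4]=[CH2:2]>>CO[C@@H:4]1[O:3][N:7](C)[C@H:8](C2CC2)[CH2:2]1`. Which bonds are new? C8-C2 forms, and O3-C4 forms. Which bonds change without vanishing? C8-N7 drops to a single bond, and C2-C4 drops to a single bond. Now look at the substituents: C8 carries the cyclopropyl ring, N7 carries the methyl group and C4 carries the methoxy group, while C2 is a methylene end. On the right you see a ring of five atoms: O3, N7, C8, C2 and C4. The step drawn here, read from left to right, is a 1,3-dipolar cycloaddition of a nitrone to an alkene.

You have the saddle point of this step and the minima on both sides, all optimised at B3LYP-D3(BJ)/def2-SVP in the gas phase. The saddle point is the exo one, and there the reacting atoms form a ring of five atoms. Every other level you meet today is a single point on those geometries. How high is this barrier at each level? And how far apart do the numbers lie?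

Unless the sentence names something else, read every energy as electronic energy at B3LYP-D3(BJ)/def2-SVP in the gas phase and every barrier as measured from the separated molecules.

The level that found the geometries gives a 7.3 kcal/mol barrier in electronic energy above the separated molecules at B3LYP-D3(BJ)/def2-SVP in the gas phase. From the same family of names you get a 15.4 kcal/mol barrier in electronic energy above the separated molecules at B3LYP/6-31G(d)//B3LYP-D3(BJ)/def2-SVP in the gas phase. The next name on the board brings a 6.5 kcal/mol barrier in electronic energy above the separated molecules at PBE0-D3(BJ)/def2-SVP//B3LYP-D3(BJ)/def2-SVP in the gas phase. Then comes a pair that shares a name, one basis set after the other, with a 9.6 kcal/mol barrier in electronic energy above the separated molecules at ωB97X-D/def2-SVP//B3LYP-D3(BJ)/def2-SVP in the gas phase and a 12.7 kcal/mol barrier in electronic energy above the separated molecules at ωB97X-D/6-311+G(d,p)//B3LYP-D3(BJ)/def2-SVP in the gas phase. The last name on the board brings a 12.3 kcal/mol barrier in electronic energy above the separated molecules at ωB97M-V/def2-TZVP//B3LYP-D3(BJ)/def2-SVP in the gas phase.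

And the other end of the path? The level of the geometries gives a -33.0 kcal/mol reaction energy in electronic energy between the separate, relaxed molecules of the two sides at B3LYP-D3(BJ)/def2-SVP in the gas phase. Its family partner gives a -28.5 kcal/mol reaction energy in electronic energy between the separate, relaxed molecules of the two sides at B3LYP/6-31G(d)//B3LYP-D3(BJ)/def2-SVP in the gas phase. The next name brings a -40.0 kcal/mol reaction energy in electronic energy between the separate, relaxed molecules of the two sides at PBE0-D3(BJ)/def2-SVP//B3LYP-D3(BJ)/def2-SVP in the gas phase. For the pair that shares a name you get a -40.1 kcal/mol reaction energy in electronic energy between the separate, relaxed molecules of the two sides at ωB97X-D/def2-SVP//B3LYP-D3(BJ)/def2-SVP in the gas phase and a -35.1 kcal/mol reaction energy in electronic energy between the separate, relaxed molecules of the two sides at ωB97X-D/6-311+G(d,p)//B3LYP-D3(BJ)/def2-SVP in the gas phase. The last name brings a -37.7 kcal/mol reaction energy in electronic energy between the separate, relaxed molecules of the two sides at ωB97M-V/def2-TZVP//B3LYP-D3(BJ)/def2-SVP in the gas phase.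

Now set each barrier beside the one from the geometries' own level. What separates them, name by name? Begin with the family partner: with B3LYP-D3(BJ)/def2-SVP as the reference, B3LYP/6-31G(d)//B3LYP-D3(BJ)/def2-SVP gives a barrier, counted from the separated molecules, that is 8.1 kcal/mol higher, in electronic energy in the gas phase. For the next name, with B3LYP-D3(BJ)/def2-SVP as the reference, PBE0-D3(BJ)/def2-SVP//B3LYP-D3(BJ)/def2-SVP moves the barrier, counted from the separated molecules, by no more than 0.8 kcal/mol, in electronic energy in the gas phase: the two values count as about the same. On the first basis set of the pair, with B3LYP-D3(BJ)/def2-SVP as the reference, ωB97X-D/def2-SVP//B3LYP-D3(BJ)/def2-SVP gives a barrier, counted from the separated molecules, that is 2.3 kcal/mol higher, in electronic energy in the gas phase. On the second, with B3LYP-D3(BJ)/def2-SVP as the reference, ωB97X-D/6-311+G(d,p)//B3LYP-D3(BJ)/def2-SVP gives a barrier, counted from the separated molecules, that is 5.4 kcal/mol higher, in electronic energy in the gas phase. And for the last name, with B3LYP-D3(BJ)/def2-SVP as the reference, ωB97M-V/def2-TZVP//B3LYP-D3(BJ)/def2-SVP gives a barrier, counted from the separated molecules, that is 5.0 kcal/mol higher, in electronic energy in the gas phase.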